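`[CH2:3]=[S+:5][O-:4].C[C:2]#[C:8]C=O`

Two bonds have to be made, C3-C8 and O4-C2, and I write the step down at once: `[CH2:3]=[S+:5][O-:4].C[C:2]#[C:8]C=O>>C[C:2]1=[C:8](C=O)[CH2:3][S:5][O:4]1`. No bond is drawn as broken outright. C3-S5 drops to a single bond. Between C2 and C8 the drawing has a triple bond on the left and a double bond on the right.

Now I read the left side. In `[CH2:3]=[S+:5][O-:4]`, C3 is a methylene end doubly bonded to S5. S5 carries the positive formal charge, and O4, bonded to S5, carries the negative one. In `C[C:2]#[C:8]C=O`, C2 bears a methyl group and C8 bears the aldehyde group. So the methylene end joins the carbon with the aldehyde group, and the oxygen joins the carbon with the methyl group. On the right, `C[C:2]1=[C:8](C=O)[CH2:3][S:5][O:4]1` is a ring of five atoms: C2, C8, C3, S5 and O4.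

As drawn, from left to right, this step is a 1,3-dipolar cycloaddition of a sulfine (a thiocarbonyl oxide) to an alkyne.

Next I fix the geometry. The saddle point and the minima on both sides were optimised at B3LYP-D3(BJ)/def2-SVP. Every other level here is a single point on those geometries. At the saddle point the reacting atoms form a ring of five atoms.

I have three questions. How high is the barrier at the geometry's own level? What do the other levels give for this same saddle point? And what separates the two ends of the path?

The level is B3LYP-D3(BJ)/def2-SVP in the gas phase and the energies are given in electronic energy, unless something else is named; a barrier is counted from the separated molecules. I start with the optimised saddle point, which carries a barrier of 7.2 kcal/mol in electronic energy above the separated molecules at B3LYP-D3(BJ)/def2-SVP in the gas phase.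

Now the single points, one level at a time. The first one returns a barrier of 14.5 kcal/mol in electronic energy above the separated molecules at ωB97X-D/6-311+G(d,p)//B3LYP-D3(BJ)/def2-SVP in the gas phase. The same functional with the other basis set carries a barrier of 20.0 kcal/mol in electronic energy above the separated molecules at ωB97X-D/def2-TZVP//B3LYP-D3(BJ)/def2-SVP in the gas phase. The remaining functional, on that basis set, brings a barrier of 17.8 kcal/mol in electronic energy above the separated molecules at ωB97M-V/def2-TZVP//B3LYP-D3(BJ)/def2-SVP in the gas phase.

I turn to the two ends of the path and keep the same sequence. The geometry's own level has a reaction energy in electronic energy between the separate, relaxed molecules of the two sides at B3LYP-D3(BJ)/def2-SVP in the gas phase that comes to -74.1 kcal/mol. The first single point has a reaction energy in electronic energy between the separate, relaxed molecules of the two sides at ωB97X-D/6-311+G(d,p)//B3LYP-D3(BJ)/def2-SVP in the gas phase that comes to -69.8 kcal/mol. The same functional with the other basis set has a reaction energy in electronic energy between the separate, relaxed molecules of the two sides at ωB97X-D/def2-TZVP//B3LYP-D3(BJ)/def2-SVP in the gas phase that comes to -59.2 kcal/mol. The remaining functional has a reaction energy in electronic energy between the separate, relaxed molecules of the two sides at ωB97M-V/def2-TZVP//B3LYP-D3(BJ)/def2-SVP in the gas phase that comes to -60.9 kcal/mol.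

That leaves the barrier shifts, each one taken against the level of the geometry. I begin where I began with the single points.

Set against B3LYP-D3(BJ)/def2-SVP, ωB97X-D/6-311+G(d,p)//B3LYP-D3(BJ)/def2-SVP raises the barrier, counted from the separated molecules, by 7.3 kcal/mol, both in electronic energy in the gas phase.

Then I change the basis set and keep the functional.

Set against B3LYP-D3(BJ)/def2-SVP, ωB97X-D/def2-TZVP//B3LYP-D3(BJ)/def2-SVP raises the barrier, counted from the separated molecules, by 12.8 kcal/mol, both in electronic energy in the gas phase.

Last comes the remaining functional.

Set against B3LYP-D3(BJ)/def2-SVP, ωB97M-V/def2-TZVP//B3LYP-D3(BJ)/def2-SVP raises the barrier, counted from the separated molecules, by 10.6 kcal/mol, both in electronic energy in the gas phase.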